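Which groups sit on or next to the reacting atoms can be read from the drawing: `CC(C)[C:6]1=[CH:1][CH2:7][CH2:10][CH:8]=[C:2]1C.Cl[C:3]#[CH:12]>>CC(C)[c:6]1[c:2](C)[cH:8][cH:10][cH:7][cH:1]1.Cl[CH:3]=[CH2:12]`. The cyclohexadiene is a six-membered ring in which C7 and C10 are neighbouring methylene carbons. C7 is joined to C1 and C10 to C8. The isopropyl group stands on C6 and the methyl group on C2, each one ring atom away from a methylene carbon. On the alkyne, C3 carries the chlorine and C12 carries a hydrogen.

As drawn, from left to right, this step is a transfer of two hydrogens from a cyclohexadiene to an alkyne, drawn as one step.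

Which bonds must change? H7 leaves C7 for C3, and H10 leaves C10 for C12. Two bonds form, H7-C3 and H10-C12, and two break, C7-H7 and H10-C10. The ring ends as the benzene ring of `Cc1ccccc1C(C)C`, and the alkyne ends as `C=CCl`.

At which level was the geometry found? Here the level is B3LYP-D3(BJ)/def2-SVP in the gas phase, energies are told in electronic energy and a barrier is measured from the separated molecules, save where something else is named. The saddle point and the minima on both sides were optimised at B3LYP-D3(BJ)/def2-SVP, and every other level named below is a single point on those geometries. What does each of those levels do to the barrier, and what number stands at each?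

Take the level with the same basis set. With B3LYP-D3(BJ)/def2-SVP as the reference, B3LYP/def2-SVP//B3LYP-D3(BJ)/def2-SVP gives a barrier, counted from the separated molecules, that is 5.3 kcal/mol higher, in electronic energy in the gas phase.

What comes with another basis set? With B3LYP-D3(BJ)/def2-SVP as the reference, B3LYP-D3(BJ)/6-31G(d)//B3LYP-D3(BJ)/def2-SVP gives a barrier, counted from the separated molecules, that is 1.1 kcal/mol higher, in electronic energy in the gas phase. With B3LYP-D3(BJ)/def2-SVP as the reference, B3LYP-D3(BJ)/def2-TZVP//B3LYP-D3(BJ)/def2-SVP gives a barrier, counted from the separated molecules, that is 3.4 kcal/mol higher, in electronic energy in the gas phase.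

And the remaining level, which changes functional and basis set alike? With B3LYP-D3(BJ)/def2-SVP as the reference, M06-2X/def2-TZVP//B3LYP-D3(BJ)/def2-SVP gives a barrier, counted from the separated molecules, that is 11.2 kcal/mol higher, in electronic energy in the gas phase.

With the shifts settled, the next question is the barriers themselves, reference level at the head: one set of structures, the saddle point and the minima on both sides as optimised at B3LYP-D3(BJ)/def2-SVP, gives a barrier in electronic energy above the separated molecules in the gas phase of 22.3 kcal/mol at B3LYP-D3(BJ)/def2-SVP, 27.6 kcal/mol at B3LYP/def2-SVP, 23.4 kcal/mol at B3LYP-D3(BJ)/6-31G(d), 25.7 kcal/mol at B3LYP-D3(BJ)/def2-TZVP and 33.5 kcal/mol at M06-2X/def2-TZVP.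

What separates the two sides of the step? The calculation finds a reaction energy of -60.6 kcal/mol at B3LYP-D3(BJ)/def2-SVP in the gas phase, in electronic energy, between the separate, relaxed molecules of the two sides. Next in the same order comes a reaction energy of -60.7 kcal/mol at B3LYP/def2-SVP//B3LYP-D3(BJ)/def2-SVP in the gas phase, in electronic energy, between the separate, relaxed molecules of the two sides, then a reaction energy of -62.7 kcal/mol at B3LYP-D3(BJ)/6-31G(d)//B3LYP-D3(BJ)/def2-SVP in the gas phase, in electronic energy, between the separate, relaxed molecules of the two sides. The list closes with a reaction energy of -59.9 kcal/mol at B3LYP-D3(BJ)/def2-TZVP//B3LYP-D3(BJ)/def2-SVP in the gas phase, in electronic energy, between the separate, relaxed molecules of the two sides, and then a reaction energy of -55.3 kcal/mol at M06-2X/def2-TZVP//B3LYP-D3(BJ)/def2-SVP in the gas phase, in electronic energy, between the separate, relaxed molecules of the two sides.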